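The ring in which the bonds change, four atoms at the saddle point of `N=[C:3]=[CH:2][CH3:8]>>[H]/N=[CH:3]/[CH:2]=[CH2:8]`, consists of C3, H8, C8 and C2. The class of this step gathers steps that start from one molecule, drawn from a public data set and recomputed at one level, in each of which, as here, a carbon-hydrogen bond forms, a carbon-hydrogen bond breaks, a carbon-carbon single bond becomes a double bond and a carbon-carbon double bond becomes a single bond. Of a structure only the changing bonds, and which of them have an atom in common, decide on membership; 8 non-hydrogen atoms is the largest member's size. The reactant `[CH3:8][CH:2]=[C:3]=N` is a ketenimine, a chain of three carbons capped by nitrogen. Its methyl carbon, C8, bears three hydrogens, H8 among them, and is singly bonded to C2. C2 bears one hydrogen and is doubly bonded to C3. C3 bears no hydrogen and carries two double bonds, one to C2 and one to the nitrogen, which bears one hydrogen. C8 and C3 are both bonded to C2 and have no bond to each other. In the step, C8-H8 breaks and C3-H8 forms. C8-C2 rises to a double bond, and C2-C3 drops to a single bond. The product `[H]/N=[CH:3]/[CH:2]=[CH2:8]` is an imine carrying a vinyl group: C3 now bears the former H8, and C8 is a terminal methylene carbon with two hydrogens. B3LYP-D3(BJ)/def2-SVP, gas phase, for energies, geometries and harmonic frequencies alike; in this class one molecule passes through the saddle point, and both barriers count from the minimum at the reactant end of the path. A barrier with zero-point energy is the electronic barrier plus the change in the energy that vibrations retain at absolute zero. For this step the calculation gives 72.6 kcal/mol in electronic energy and 69.4 kcal/mol with zero-point energy: its correction is -3.2 kcal/mol. 194 steps of the class are counted: their median correction is -4.1 kcal/mol, and four of five run from -4.6 kcal/mol to -3.4 kcal/mol; this step's correction lies over that range. Taking 4.1 kcal/mol off the electronic barrier of each of these steps gave the one with zero-point energy to within 0.7 kcal/mol in at least four cases in five: the margin to keep. For this step the median correction gives 68.5 kcal/mol, the computed barrier 69.4 kcal/mol: a gap of 0.9 kcal/mol, outside the margin.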